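`c1ccc([N-:3][N+:6]#[CH:9])cc1.C[C:7]#[C:5]C(F)F`

Two bonds have to be made, C9-C5 and N3-C7, and neither exists in the reactants. The drawing marks no bond as broken outright. The reaction as drawn is `c1ccc([N-:3][N+:6]#[CH:9])cc1.C[C:7]#[C:5]C(F)F>>C[c:7]1[n:3](-c2ccccc2)[n:6][cH:9][c:5]1C(F)F`.

As drawn, from left to right, this step is a 1,3-dipolar cycloaddition of a nitrile imine to an alkyne.

Reading the labels off the partners: in `c1ccc([N-:3][N+:6]#[CH:9])cc1`, N3 carries the phenyl ring and the formal negative charge, N6 carries the formal positive charge, and C9 is the terminal carbon with its one hydrogen, triply bonded to N6. In `C[C:7]#[C:5]C(F)F`, C7 carries the methyl group, C5 carries the difluoromethyl group, and the two carbons are triply bonded. So C9 gets joined to the carbon with the difluoromethyl group, and N3 to the carbon with the methyl group.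

The product, `C[c:7]1[n:3](-c2ccccc2)[n:6][cH:9][c:5]1C(F)F`, closes N3, N6, C9, C5 and C7 into one ring, with the phenyl ring staying on N3. In that ring C7 stands between N3 and C5, and C9 stands between N6 and C5. C9-N6 and C5-C7, both triple as drawn in the reactants, are ring bonds there, and N6-N3 is a ring bond as well.

That settles the connectivity. The energies and the bond changes along the path are still open, and they need two conventions.

Here the level is B3LYP-D3(BJ)/def2-SVP in the gas phase, energies are told in electronic energy and a barrier is measured from the complex of the two partners, save where something else is named.

By bond order is meant the Wiberg bond order in the IAO basis, by charge the IAO charge.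

Where does the transition state lie? 17% of the stretch of the path in which the bonds change lies before the transition state.

The atoms to watch there are C9 and C5, then N3 and C7. 17% into the stretch of the path in which the bonds change, the electronic energy at B3LYP-D3(BJ)/def2-SVP in the gas phase stands at 8.4 kcal/mol above the complex of the two partners; C9-C5 is 2.29 Å long (bond order 0.22), N3-C7 is 2.55 Å long (0.15).

How high is the barrier? The calculation gives an 8.4 kcal/mol barrier at B3LYP-D3(BJ)/def2-SVP in the gas phase, in electronic energy, above the complex of the two partners. Right beside it stands a 10.5 kcal/mol barrier at ωB97M-V/def2-TZVP//B3LYP-D3(BJ)/def2-SVP in the gas phase, in electronic energy, above the complex of the two partners.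

How far have the two forming bonds come at the transition state? At the transition state the two forming bonds stand, on average, at 14% of their change in bond order; under 40% counts as early and over 60% as late, so it is early; the per cent of the stretch measures something else, the place on the way.

The path has a single stage.

Next, look at the same two bonds, C9-C5 and N3-C7, on the far side of the barrier. 51% into the stretch of the path in which the bonds change, the electronic energy at B3LYP-D3(BJ)/def2-SVP in the gas phase stands at 16.7 kcal/mol below the complex of the two partners; C9-C5 is 1.66 Å long (bond order 0.88), N3-C7 is 2.23 Å long (0.53).

The path goes on beyond the point at 51% of that stretch: the energy there is still 85.5 kcal/mol above the minimum at the product end of the path. The step comes out with a -102.2 kcal/mol reaction energy at B3LYP-D3(BJ)/def2-SVP in the gas phase, in electronic energy, between the minima at the two ends of the path.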